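What does the step below do to its atoms and bonds, and what barrier does the calculation give for it?

Read off as drawn, `CC(=O)[N-:3][N+:8](C)=[CH2:1]` carries an acetyl group on N3 and a methyl group on N8, and N8 holds the methylene carbon C1 by a double bond. N3 bears a formal negative charge and N8 a formal positive charge, and the three atoms N3, N8 and C1 form an open chain. The other molecule, `C[C:9]#[C:4]C=O`, is a four-carbon alkyne: C9 bears a methyl group, C4 bears a formyl group, and C9 and C4 share the triple bond. Neither alkyne carbon carries a hydrogen, and C1 carries two. The step as drawn is `CC(=O)[N-:3][N+:8](C)=[CH2:1].C[C:9]#[C:4]C=O>>CC(=O)[N:3]1[N:8](C)[CH2:1][C:9](C)=[C:4]1C=O`.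

As drawn, from left to right, this step is a 1,3-dipolar cycloaddition of an azomethine imine to an alkyne.

Two bonds form, each between one end of the three-atom chain and one alkyne carbon. C1-C9 forms between the methylene carbon and the alkyne carbon that bears the methyl group. N3-C4 forms between the nitrogen that bears the acetyl group and the alkyne carbon that bears the formyl group. Two further bonds stay in place and change their order: C1-N8 drops to a single bond, and C9-C4 drops to a double bond. No bond breaks and no atom leaves, so every atom of both molecules ends up in one product.

The product, `CC(=O)N1C(C=O)=C(C)CN1C`, holds a new five-membered ring. Both of its nitrogens are neutral as drawn, and the ring's one double bond carries the methyl group at one end and the formyl group at the other, with the acetyl group on the neighbouring ring nitrogen.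

In this class two molecules meet at the saddle point; level, geometries and harmonic frequencies: B3LYP-D3(BJ)/def2-SVP; ideal gases, 298.15 K, 1 atm each; barriers count from the separated molecules. The Gibbs free energy of activation is the electronic barrier plus the changes in zero-point energy and thermal enthalpy, plus the entropy term, which is minus the temperature times the change in entropy. A correction of +15.6 kcal/mol leads from 4.7 kcal/mol in electronic energy to 20.3 kcal/mol in free energy. Two molecules become one unit at the saddle point, so free motion turns into vibration: the entropy term alone comes to +14.8 kcal/mol. Over 54 counted reactions of the class: a median of +13.2 kcal/mol, +11.7 kcal/mol to +15.0 kcal/mol for four in five; here it lies over that range. A margin of 1.8 kcal/mol around the electronic barrier plus 13.2 kcal/mol took in at least four in five of these reactions: keep it for a further reaction. This reaction's own sum, 17.9 kcal/mol, misses the computed 20.3 kcal/mol by 2.4 kcal/mol: outside the margin. This step's electronic barrier is better taken from ωB97M-V/def2-TZVP, which on the same geometries gives 11.8 kcal/mol.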